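`CC/[CH:4]=[N+:3](/C)[O-:8].C[CH:5]=[CH2:9]>>CC[C@@H:4]1[N:3](C)[O:8][C@@H:5](C)[CH2:9]1`

`CC/[CH:4]=[N+:3](/C)[O-:8].FC(F)(F)[CH:5]=[CH2:9]>>CC[C@@H:4]1[N:3](C)[O:8][C@@H:5](C(F)(F)F)[CH2:9]1`

Each of the two reactions drawn here, read from left to right, is a 1,3-dipolar cycloaddition of a nitrone to an alkene.

One group differs between the two structures: C5 carries a methyl group in the methyl member and a trifluoromethyl group in the trifluoromethyl member. Everything else in the drawings is identical, and these notes cover both reactions at once from here. The nitrone is the same molecule in each: C4 holds an ethyl group and one hydrogen and is doubly bonded to N3, N3 carries a methyl group and the formal plus charge, and O8, singly bonded to N3, carries the formal minus charge. The alkene has a terminal methylene, C9, doubly bonded to C5. Two bonds form: C4-C9 and O8-C5. Nothing is drawn as breaking outright. C4-N3 drops to a single bond, and C9-C5 drops to a single bond. Note where the changed group sits: directly on C5, a reacting atom that gains a bond to O8. Each product is a neutral saturated five-membered ring, running N3, O8, C5, C9, C4 and back to N3. It keeps the ethyl group on C4 and the methyl group on N3, and C9 is now a ring methylene between C4 and C5. Both products are drawn with defined configurations at C4 and C5.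

A barrier means, for both members, the height above the separated molecules; the numbers compared are electronic energies at B3LYP-D3(BJ)/def2-SVP; one set of geometries, from the gas phase, serves both media; at 1.0 kcal/mol or less a gap counts as too close to call. Each member's transition state is the endo one; the exo paths are not compared here.

In the gas phase the calculation gives 10.0 kcal/mol for the methyl member and 5.7 kcal/mol for the trifluoromethyl member; the gap is 4.3 kcal/mol, and the lower barrier is the trifluoromethyl member's.

In a conductor-like polarizable continuum model of acetonitrile one finds a barrier of 12.9 kcal/mol for the methyl member and of 8.2 kcal/mol for the trifluoromethyl member: the two lie 4.7 kcal/mol apart, and the trifluoromethyl member has the lower barrier.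

From the gas phase to the conductor-like model of acetonitrile the methyl member's barrier moves by +2.9 kcal/mol and the trifluoromethyl member's by +2.5 kcal/mol; the gap, the trifluoromethyl member's barrier less the methyl member's, goes from -4.3 kcal/mol to -4.7 kcal/mol: a move of 0.4 kcal/mol.

Over 348 counted pairs, made of 443 reactions of this class, barriers move by 3.1 kcal/mol in the median, gaps by 0.5 kcal/mol, each taken without its sign; in eight of ten pairs the gap moves by 1.0 kcal/mol at most; of the 252 pairs with a called gap in the gas phase the order is the same in the conductor-like model of acetonitrile for 222, the other way round for 2 and too close to call for 28; the class's count takes in this pair too.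

As for a further pair of this class, the gap in the conductor-like model of acetonitrile is estimated as the gap in the gas phase, plus or minus 1.0 kcal/mol in eight cases of ten; against a gap's 0.5 kcal/mol, a barrier's own median move is 3.1 kcal/mol: twice as much or more; how true the continuum model is lies outside these numbers.

For this pair the gap's move is 0.4 kcal/mol: within the 1.0 kcal/mol that covers eight cases of ten; the pair's order holds: the trifluoromethyl member has the lower barrier in the gas phase and in the conductor-like model of acetonitrile.

How often such an estimate holds was counted on some computed cases of the class; for further cases it may hold less often.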